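We begin at the reactant end of the path, with the step as drawn on the board in front of us: `CO[B:4](OC)[CH2:6][C:9](COC(C)=O)=[O:2]>>CO[B:4](OC)[O:2][C:9](COC(C)=O)=[CH2:6]`. As drawn, from left to right, this step is a 1,3-shift of boron from carbon to oxygen in an alpha-boryl ketone.

Let us read the left-hand side slowly. B4 carries two methoxy groups and one carbon, C6. C6 is a methylene carbon, and its other neighbour is C9. C9 is a carbonyl carbon, double-bonded to O2, and its third neighbour is a second methylene carbon, which bears an acetate ester through oxygen. So the chain we care about runs B4, C6, C9, O2, and in this reactant B4 and O2 are joined only through C6 and C9.

Now the right-hand side. B4 has three oxygens around it: the two methoxy oxygens and O2. C6 is now a terminal methylene, double-bonded to C9, and O2 is single-bonded to C9. C9 has three neighbours on both sides of the arrow: O2, C6 and the second methylene carbon. The acetate ester and the methoxy groups stand the same on both sides. Reading across, B4-O2 forms and B4-C6 breaks. C6-C9 rises to a double bond, and C9-O2 drops to a single bond.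

Two conventions go in the corner of the board. Energies are given in electronic energy at B3LYP-D3(BJ)/def2-SVP in the gas phase, unless something else is named, and a barrier is counted from the minimum at the reactant end of the path. Charges are IAO charges and bond orders are Wiberg bond orders in the IAO basis.

We now walk along the path, with our eyes on B4 and on the two atoms O2 and C6: 2% into the stretch of the path in which the bonds change, the electronic energy at B3LYP-D3(BJ)/def2-SVP in the gas phase stands at 11.3 kcal/mol above the minimum at the reactant end of the path; B4-O2 is 2.23 Å long (bond order 0.11), B4-C6 is 1.62 Å long (0.88).

Where does the transition state lie? The transition state comes at 34% of the stretch of the path in which the bonds change.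

How high does it stand? The calculation gives a 28.8 kcal/mol barrier in electronic energy above the minimum at the reactant end of the path at B3LYP-D3(BJ)/def2-SVP in the gas phase. Beside it stands a 26.4 kcal/mol barrier in electronic energy above the minimum at the reactant end of the path at ωB97M-V/def2-TZVP//B3LYP-D3(BJ)/def2-SVP in the gas phase.

And how far have the bond changes come at that saddle point? Judged by how far the bond changes have come at the transition state, 52% on average (under 40% early, over 60% late), the transition state is central; the per cent of the stretch says where it lies on the way, which is another measure. The path has a single stage.

Now we look again at B4, O2 and C6: 100% into the stretch of the path in which the bonds change, the electronic energy at B3LYP-D3(BJ)/def2-SVP in the gas phase stands at 1.3 kcal/mol below the minimum at the reactant end of the path; B4-O2 is 1.40 Å long (bond order 0.96), B4-C6 is 2.81 Å long (0.01). The point at 100% of that stretch is not the path's end: its energy stands 10.2 kcal/mol above the minimum at the product end of the path. For the step as drawn we have a reaction energy in electronic energy between the minima at the two ends of the path at B3LYP-D3(BJ)/def2-SVP in the gas phase that comes to -11.5 kcal/mol.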